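Let us put the two drawings side by side and start where the forecaster started. The forecaster thought of this step as a skeletal fragmentation of a six-membered ring ketone. It reasoned that such a fragmentation would have no easy geometry open to it and that the barrier should therefore be a tall one.

What do the structures themselves say? The reactant is `N[CH:8]1[CH2:5][C:3](=O)CC[CH:7]1O`. C8 carries the amino group, C7 carries the hydroxyl group, C3 is the carbonyl carbon, and C5 is the methylene between C8 and C3. On the product side we have `O=[C:3]1CC[CH:7]1O` and `N[CH:8]=[CH2:5]`. Reading across, C7-C8 breaks and C5-C3 breaks, while C7-C3 forms. The six-membered ring contracts to a four-membered ring, and C8 and C5 leave as one two-carbon fragment that keeps the nitrogen. In that fragment C8-C5 rises to a double bond. The four reacting atoms C3, C5, C8 and C7 make a ring of four atoms at the transition state.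

Now the forecaster's case for a number. The forecaster argued that the amino group on C8 would take up positive charge as the neighbouring ring bond stretches, and that the leaving fragment should be stabilised in this way. It reasoned that the carbonyl group would help from the other side by accommodating charge on C3 while C7 approaches. The forecaster judged that the small ring being made would push the transition state up again. Weighing help against hindrance, it expected a barrier somewhat reduced from the unassisted case.

For the geometry, the forecaster pictured both breaking bonds as stretched beyond a normal single bond but not yet severed. It expected C7-C8 to be the longer of the two, since the amino group should stabilise that cleavage better. As for the place of the transition state on the path, the guess was central.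

We turn to the calculation, and we begin with distances. The starting geometry has C7-C8 at 1.56 Å at the reactant end of the path and C5-C3 at 1.52 Å. At the saddle point the calculation gives 1.92 Å for C7-C3 and 2.60 Å for C7-C8 and 1.70 Å for C5-C3 at the transition state. Before we ask how far each bond has gone, a word on definitions: by bond order is meant the Wiberg bond order in the IAO basis, by charge the IAO charge, at B3LYP-D3(BJ)/def2-SVP. On that measure, C7-C8 stands at 89% of its change in bond order at the transition state, and C5-C3 stands at 30% of its change in bond order. For the new bond, C7-C3 stands at 61% of its change in bond order. As an average over the set, the three forming and breaking bonds have made 60% of their change in bond order on average. The calculation also tells us that along the path the bonds change in one stage, and that along the path C5-C3 lags behind C7-C8.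

What happens to the charges on the two carbons that part company? The calculation gives C8 with a charge of 0.00 e at the reactant end of the path and C7 with a charge of 0.09 e. At the saddle point it gives C8 with a charge of 0.11 e at the transition state and C7 with a charge of -0.06 e.

Now we need energies, and with them a convention: barriers are counted from the minimum at the reactant end of the path; unless something else is named they are given in electronic energy, in the gas phase, at ωB97M-V/def2-TZVP//B3LYP-D3(BJ)/def2-SVP. The calculation gives an 83.5 kcal/mol barrier in electronic energy above the minimum at the reactant end of the path at ωB97M-V/def2-TZVP//B3LYP-D3(BJ)/def2-SVP in the gas phase. Across the whole step it gives a reaction energy of 36.1 kcal/mol in electronic energy between the minima at the two ends of the path at ωB97M-V/def2-TZVP//B3LYP-D3(BJ)/def2-SVP in the gas phase.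

That leaves us to go through the items one by one. On the height of the barrier, the blind forecast of 62.0 kcal/mol for the barrier in electronic energy above the minimum at the reactant end of the path at ωB97M-V/def2-TZVP//B3LYP-D3(BJ)/def2-SVP in the gas phase came out 21.5 kcal/mol too low. On the bond next to the amino carbon, the blind forecast of 2.25 Å for C7-C8 at the transition state came out 0.35 Å too short. On the bond next to the carbonyl carbon, the forecast of 2.15 Å for C5-C3 came out 0.45 Å too long. On the place of the saddle point along the path, the blind forecast that the transition state would be central does not hold: this is a late transition state.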